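`C/[C:8](=[CH:2]/[C:1](C(F)(F)F)=[O:3])[O:7][C:6](=O)c1ccccc1F`

What does it change in a shift of an ester unit from one oxygen to another when the aryl group on C6 is swapped?

What has to happen? In `C/[C:8](=[CH:2]/[C:1](C(F)(F)F)=[O:3])[O:7][C:6](=O)c1ccccc1F>>C[C:8](/[CH:2]=[C:1](/C(F)(F)F)[O:3][C:6](=O)c1ccccc1F)=[O:7]` the carbon C6 starts out bound to O7. O7 stands on C8, which carries a methyl group and a double bond to C2. C2 is joined to C1, and C1 carries the trifluoromethyl group and a double bond to O3. O3-C6 forms and O7-C6 breaks in the same step. C1-C2 and C8-O7 each rise to a double bond, while O3-C1 and C2-C8 each drop to a single bond. The product has the ester unit on O3 and a ketone at C8.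

What is the one change? One member is the 2-fluorophenyl compound `C/[C:8](=[CH:2]/[C:1](=[O:3])C(F)(F)F)[O:7][C:6](=O)c1ccccc1F`, the other the 4-chlorophenyl compound `C/[C:8](=[CH:2]/[C:1](=[O:3])C(F)(F)F)[O:7][C:6](=O)c1ccc(Cl)cc1`. The aryl group sits directly on C6, the atom at which one bond forms and another breaks. Fluorine stands on the ring carbon next to the one bound to C6, and chlorine on the ring carbon opposite it. Three questions are open. Does the swap touch the barrier? Does it touch the two bonds at C6 and the charges on their atoms? Does it touch the energy of the step as a whole?

How high is the barrier in each member? Unless something else is named, an energy here is an electronic energy at ωB97M-V/def2-TZVP on geometries from B3LYP-D3(BJ)/def2-SVP in the gas phase, and a barrier is counted from the reactant at its lowest located minimum. Across the pair, the calculation finds that from the 2-fluorophenyl member to the 4-chlorophenyl member the barrier in electronic energy above the reactant at its lowest located minimum at ωB97M-V/def2-TZVP//B3LYP-D3(BJ)/def2-SVP in the gas phase goes up by 1.8 kcal/mol, from 16.2 kcal/mol to 18.0 kcal/mol.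

What do the two transition states look like at C6? Both bonds meet at the atom that carries the aryl group, so these come up here: O3-C6, O7-C6 and the three atoms they join. By bond order is meant the Wiberg bond order in the IAO basis, by charge the IAO charge, at B3LYP-D3(BJ)/def2-SVP. In the optimised structures, the two members are about the same in the share of its change in bond order that O3-C6 has made, the share of its change in bond order that O7-C6 has made, the charge on O3, the charge on O7 and the charge on C6, all at the transition state. As for the position along the path, the transition state is central in both members.

Where does the step end? From reactant to product, the computed result is that the reaction energy in electronic energy between the separate, relaxed molecules of the two sides at ωB97M-V/def2-TZVP//B3LYP-D3(BJ)/def2-SVP in the gas phase for the 2-fluorophenyl member, 0.3 kcal/mol, and that for the 4-chlorophenyl member, 0.0 kcal/mol, are about the same.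

And the barriers at the level of the geometries? There, the barrier in electronic energy above the reactant at its lowest located minimum at B3LYP-D3(BJ)/def2-SVP in the gas phase for the 4-chlorophenyl member, 16.0 kcal/mol, is higher than that for the 2-fluorophenyl member, 13.8 kcal/mol.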